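`C[C@:6](C1OCCO1)([CH2:8][CH:5]=[CH2:4])[CH:9]=[CH2:7]`

On the quaternary carbon C6 sit a methyl group, a dioxolane ring, an allyl arm and a vinyl group: `C[C@:6](C1OCCO1)([CH2:8][CH:5]=[CH2:4])[CH:9]=[CH2:7]>>C/[C:6](C1OCCO1)=[CH:9]\[CH2:7][CH2:4][CH:5]=[CH2:8]`. The step drawn here, read from left to right, is a Cope rearrangement.

As a bench chemist, I start with what is attached to C6. The dioxolane is a five-membered ring with two oxygens, and the carbon between those oxygens is the one joined to C6. Neither this ring nor the methyl group has a bond on the list of changes; both stay on C6 throughout. The allyl arm is joined to C6 through its methylene carbon C8. C8 is joined to C5, which bears one hydrogen and has a double bond to the terminal methylene carbon C4. The vinyl group is C9, also bearing one hydrogen, with a double bond to the terminal methylene carbon C7.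

Read along the chain C4, C5, C8, C6, C9, C7: that makes six carbons, with a double bond at each end and the single bond C8-C6 in the middle. In this step the new bond C4-C7 forms, joining the two ends of the chain, and C8-C6 breaks. C5-C8 rises to a double bond, and so does C6-C9. C4-C5 drops to a single bond, and so does C9-C7. At the saddle point the six reacting atoms form a ring, and its shape is a boat.

The product is an open chain. C4 and C7 are now neighbouring methylene groups, and C8 is a terminal methylene carbon. C6 is no longer a stereocentre: it is an alkene carbon that keeps its methyl group and its dioxolane ring, and as drawn the methyl group stands on the same side of the new double bond as C7.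

Geometries from B3LYP-D3(BJ)/def2-SVP; on them electronic energies in the gas phase, barriers from the reactant at its lowest located minimum. Between B3LYP/def2-SVP and B3LYP-D3(BJ)/def2-SVP this step's barrier moves by -1.9 kcal/mol: from 40.9 kcal/mol to 39.0 kcal/mol. Over 506 steps of the class, computed alike, that change has a median of -2.6 kcal/mol; its middle eight tenths run from -5.0 kcal/mol to -1.6 kcal/mol: this step lies inside that span. Add the class's median to a barrier at B3LYP/def2-SVP: in eight of ten or more of these steps the sum lay within 2.4 kcal/mol of the barrier at B3LYP-D3(BJ)/def2-SVP; on a next step of the class allow for as much. Tried on this step: 38.3 kcal/mol expected, 39.0 kcal/mol found at B3LYP-D3(BJ)/def2-SVP: off by 0.7 kcal/mol, inside the allowance.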